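Take the bonds that have to be made and broken between the named atoms in this reaction: `N#Cc1cccc([CH:2]=[O+:8][BH3-:4])c1>>N#Cc1cccc([CH2:2][O:8][BH2:4])c1`. You need H4-C2 to form and B4-H4 to break. The step drawn here, read from left to right, is a hydride shift from boron to carbon in the Lewis adduct of a borane and a carbonyl compound.

What do you see on the left? There is one molecule, built on a benzene ring of six carbons. The ring carries two groups in a meta relation: a cyano group and the carbon C2. Besides the ring, C2 bears one hydrogen of its own, and a double bond joins it to O8. O8 carries a formal positive charge and has a second bond, a single one, to B4. And what sits on B4? It bears three hydrogens, H4 among them, and a formal negative charge. The two formal charges stand on neighbouring atoms, and the molecule as a whole is neutral.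

Now walk along the chain of reacting atoms: C2, O8, B4, H4. Where does H4 have to go? C2 and B4 are both bonded to O8, so H4 passes between two neighbours of one oxygen atom, and the drawing has no second molecule in it. What becomes of the link between carbon and oxygen? C2-O8 drops to a single bond. B4-O8 is drawn as a single bond on both sides. The ring and the cyano group are drawn alike on both sides.

And what is new on the right? C2 is now a methylene carbon bearing two hydrogens, O8 carries no formal charge, and B4 bears two hydrogens and no formal charge.

On geometries from B3LYP-D3(BJ)/def2-SVP throughout: electronic energies in the gas phase, with barriers from the reactant at its lowest located minimum.

The barrier of this step: 16.1 kcal/mol at B3LYP/def2-SVP; 15.3 kcal/mol at B3LYP-D3(BJ)/def2-SVP; the move, -0.8 kcal/mol.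

Of its class 151 steps are computed alike: for them that move has a median of -1.0 kcal/mol, and eight of ten lie between -1.8 kcal/mol and -0.5 kcal/mol: this step lies inside that span.

What to allow for on a next step of this class computed alike: 0.8 kcal/mol around the barrier at B3LYP/def2-SVP with the class's median added, as in eight of ten or more of these steps.

For this step too the sum came within the allowance: 15.1 kcal/mol, 0.2 kcal/mol from its barrier at B3LYP-D3(BJ)/def2-SVP; without the median added the miss is 0.8 kcal/mol; this step is one of the 151 steps counted.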